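Which bonds have to be made and which have to be broken, named by their atom labels, in `N#C/[CH:1]=[CH:8]\[CH:2]=[CH2:4].FC(F)(F)[CH:3]=[O:6]>>N#C[C@H:1]1[CH:8]=[CH:2][CH2:4][C@@H:3](C(F)(F)F)[O:6]1`?

As drawn, from left to right, this step is a hetero-Diels-Alder reaction of a diene with a heterodienophile.

Two bonds form, C4-C3 and C1-O6, and each of them joins one molecule to the other. No bond breaks outright. The other changes are changes of order: C3-O6 drops to a single bond, C4-C2 drops to a single bond, C8-C1 drops to a single bond, and C2-C8 rises to a double bond.

What are the two molecules? The first is an open chain of four carbons, C1, C8, C2 and C4, with a double bond at each end of the chain and a single bond between C8 and C2. The second is trifluoroacetaldehyde, an aldehyde whose carbonyl carbon is C3 and whose oxygen is O6.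

What sits at the reacting atoms? C4 is a methylene end, with two hydrogens and no other group. C1, at the opposite end of the chain, bears the cyano group and one hydrogen, so the two ends of the diene differ. C3 bears the trifluoromethyl group and one hydrogen. O6 is bonded to C3 alone. The inner carbons, C8 and C2, bear one hydrogen each.

What is new in the product? It has a six-membered ring with one oxygen in it, and its one ring double bond lies between C8 and C2. O6 now links two stereocentres, drawn with a defined configuration: C1, with its cyano group, and C3, with its trifluoromethyl group.

On geometries from B3LYP-D3(BJ)/def2-SVP throughout: electronic energies in the gas phase, with barriers from the separated molecules.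

At M06-2X/def2-TZVP this step's barrier is 25.3 kcal/mol, at ωB97M-V/def2-TZVP 25.3 kcal/mol: a move by 0.0 kcal/mol.

The class's own record, 638 steps computed alike: a median move of -0.2 kcal/mol, eight of ten from -1.2 kcal/mol to +0.8 kcal/mol: this step lies inside that span.

The class's median move, -0.2 kcal/mol, is small: what counts on a next step of this class computed alike is the allowance: the barrier at M06-2X/def2-TZVP with the median added came within 1.0 kcal/mol of the barrier at ωB97M-V/def2-TZVP in eight of ten or more of these steps.

Tried on this step: 25.1 kcal/mol expected, 25.3 kcal/mol found at ωB97M-V/def2-TZVP: off by 0.2 kcal/mol, inside the allowance.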